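`Fc1ccc([C:9]#[N+:8][CH2-:2])cc1.c1coc(C[C:5]#[CH:1])n1>>Fc1ccc([C:9]2=[N:8][CH2:2][CH:1]=[C:5]2Cc2ncco2)cc1`

`Fc1ccc([C:9]#[N+:8][CH2-:2])cc1.COCC[C:5]#[CH:1]>>COCC[C:5]1=[CH:1][CH2:2][N:8]=[C:9]1c1ccc(F)cc1`

Read from left to right, both reactions drawn here are of one class: each is a 1,3-dipolar cycloaddition of a nitrile ylide to an alkyne.

The ylide is the same molecule in the oxazol-2-yl member and the methoxymethyl member: the nitrile carbon C9 carries a para-fluorophenyl ring, the nitrogen N8 has a formal positive charge, and the methylene carbon C2 on N8 has a formal negative charge. Each partner is a terminal alkyne, in which C1 bears hydrogen and the internal carbon C5 bears a methylene carbon. Two bonds form in each reaction, C9-C5 and C2-C1, and no bond is drawn as breaking. C5-C1 is drawn as a triple bond in the alkyne and as a double bond in the product, and the ylide's C9-N8 likewise goes from a triple bond to a double bond.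

The one changed group stands on the methylene carbon attached to C5. It is next to an atom that receives a new bond, and none of its own atoms is a reacting atom. In the oxazol-2-yl member, this group is an oxazole ring of three carbons, one oxygen and one nitrogen, attached through the carbon between the oxygen and the nitrogen. In the methoxymethyl member, it is a methylene carbon bearing a methoxy group.

Each product holds a five-membered ring with one nitrogen atom. Its atoms run C9, N8, C2, C1 and C5 around the ring. The para-fluorophenyl ring stands on C9, and the methylene carbon with the changed group stands on C5.

The two barriers have one kind of zero: the separated molecules; no lower barrier is named where the two lie within 1.0 kcal/mol; all barriers here are electronic energies in the gas phase; one set of geometries, from B3LYP-D3(BJ)/def2-SVP, serves both levels.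

At B3LYP-D3(BJ)/def2-SVP the barrier is 2.4 kcal/mol for the oxazol-2-yl member and 6.2 kcal/mol for the methoxymethyl member; between the two lies a gap of 3.8 kcal/mol, the oxazol-2-yl member being the lower.

The oxazol-2-yl member comes to a barrier of 4.8 kcal/mol at B3LYP-D3(BJ)/def2-TZVP, the methoxymethyl member to one of 8.1 kcal/mol: the oxazol-2-yl member has the lower one, by 3.3 kcal/mol.

Set against B3LYP-D3(BJ)/def2-SVP, B3LYP-D3(BJ)/def2-TZVP moves the oxazol-2-yl member's barrier by +2.4 kcal/mol and the methoxymethyl member's by +1.9 kcal/mol; the gap between the two, counted as the methoxymethyl member's barrier less the oxazol-2-yl member's, changes from +3.8 kcal/mol to +3.3 kcal/mol, by 0.5 kcal/mol.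

For the 136 pairs counted in this class, which 153 reactions make up, the same change of level moves a barrier by 1.6 kcal/mol in the median and a pair's gap by 0.3 kcal/mol, sizes without sign; eight of ten gaps move by 0.6 kcal/mol or less; among the 99 pairs with a called gap at B3LYP-D3(BJ)/def2-SVP the order is the same at B3LYP-D3(BJ)/def2-TZVP for 87, the other way round for none and too close to call for 12; this pair is one of those counted.

When a further pair of the class is taken up, the gap at B3LYP-D3(BJ)/def2-SVP carries over to B3LYP-D3(BJ)/def2-TZVP as it is, within 0.6 kcal/mol in eight cases of ten; a barrier by itself moves by 1.6 kcal/mol in the median, at least twice as far as a gap (0.3 kcal/mol); these numbers are on the change of level alone, not on how true either level is.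

With 0.5 kcal/mol, the move of this pair's gap lies within the 0.6 kcal/mol that eight of ten keep; the order of the two holds, with the oxazol-2-yl member the lower at B3LYP-D3(BJ)/def2-SVP as at B3LYP-D3(BJ)/def2-TZVP.

How often such an estimate holds was counted on some computed cases of the class; for further cases it may hold less often.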